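`C[C:6](C#N)=[N+:3]=[N-:5].C/[N:4]=[CH:9]/CC(F)(F)F`

Two bonds have to be made, C6-C9 and N5-N4, and the reaction as drawn is `C[C:6](C#N)=[N+:3]=[N-:5].C/[N:4]=[CH:9]/CC(F)(F)F>>C[C@@:6]1(C#N)[N:3]=[N:5][N:4](C)[C@H:9]1CC(F)(F)F`.

The step drawn here, read from left to right, is a 1,3-dipolar cycloaddition of a diazo compound to an imine.

Start with what the drawing tells a synthetic chemist. On the left, C6 is the carbon end of the diazo compound. It carries a methyl group and the cyano group, and no hydrogen. The chain runs from C6 through N3 to N5, with a formal plus charge on N3 and a formal minus charge on N5. In the imine, N4 carries a methyl group. C9 carries one hydrogen and a methylene group, and that methylene bears the trifluoromethyl group.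

No bond is drawn as breaking outright. C6-N3 drops to a single bond. C9-N4 drops to a single bond. N3-N5 is drawn as a double bond on both sides of the arrow. The two new bonds tie both ends of the three-atom chain to the two atoms of the imine link, so a ring closes. The product holds a ring of five atoms: C6, N3, N5, N4 and C9. The formal charges on N3 and N5 are gone in the drawn product, and both C6 and C9 are drawn as stereocentres. The cyano group and the trifluoromethyl group are untouched in the drawing.

A chemist planning this step wants to know what it costs and where the pass comes on the way across. For those numbers, unless something else is named, an energy here is an electronic energy at B3LYP-D3(BJ)/def2-SVP in the gas phase, and a barrier is counted from the complex of the two partners. For the bonds, the bond orders are of Wiberg's kind, in the IAO basis.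

How high is the climb from the complex? The calculation arrives at a barrier in electronic energy above the complex of the two partners at B3LYP-D3(BJ)/def2-SVP in the gas phase that comes to 26.5 kcal/mol. Right beside it stands a barrier in electronic energy above the complex of the two partners at ωB97M-V/def2-TZVP//B3LYP-D3(BJ)/def2-SVP in the gas phase that comes to 27.2 kcal/mol.

Where does the transition state lie? The transition state comes at 43% of the stretch of the path in which the bonds change. Judged by how far the bond changes have come at the transition state, 39% on average (under 40% early, over 60% late), the transition state is early; the per cent of the stretch says where it lies on the way, which is another measure. Along the path the bonds change in one stage.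

Now look at the two atom pairs that have to join, C6 with C9 and N5 with N4: at 50% of the stretch of the path in which the bonds change the electronic energy at B3LYP-D3(BJ)/def2-SVP in the gas phase is 26.0 kcal/mol above the complex of the two partners, with C6-C9 at 2.06 Å (bond order 0.51), N5-N4 at 1.99 Å (0.47).

Then C6-C9 and N5-N4 again: at 96% of that stretch the energy is -2.9 kcal/mol, with C6-C9 at 1.61 Å (bond order 0.93), N5-N4 at 1.46 Å (1.02).

At 96% of that stretch the path is not yet at its end: the energy there lies 11.4 kcal/mol above the minimum at the product end of the path. The whole step carries a reaction energy in electronic energy between the minima at the two ends of the path at B3LYP-D3(BJ)/def2-SVP in the gas phase that comes to -14.3 kcal/mol.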